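What happens in this step, and what can be said of its barrier between two kinds of calculation?

Start from the drawing, where a carbon carrying an amino group and a doubly bonded oxime nitrogen stands next to a carbonyl carbon, and that carbonyl carbon carries a nitrogen with a hydrogen and a hydroxyl group: `N/[C:6](=[N:8]/O)[C:7](=[O:4])[NH:1]O>>N[C:6]([N:8](O)[NH:1]O)=[C:7]=[O:4]`. This step is classed by the bonds that change in it: a nitrogen-nitrogen bond forms, a carbon-nitrogen bond breaks, a carbon-carbon single bond becomes a double bond and a carbon-nitrogen double bond becomes a single bond; the other members are steps that start from one molecule, taken from a public data set and computed anew, that share this pattern. Membership goes by the changing bonds and by which of them share an atom, not by what else the molecule bears; the largest member has 9 non-hydrogen atoms.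

Now put the labels on those groups. C6 bears the amino group and is joined to C7 by a single bond and to N8 by a double bond. N8 bears a hydroxyl group. C7 bears the carbonyl oxygen O4 and also N1, and N1 carries its own hydroxyl group and one hydrogen. The reactant is an open chain, with no ring as drawn. N1 is the atom that changes its place: the N1-C7 bond breaks and the N1-N8 bond forms, which takes N1 from C7 over to N8, two bonds along the chain through C6. The C6-N8 bond drops to a single bond, and the C7-C6 bond rises to a double bond. The product is a ketene: C7 now bears only its two double bonds, to C6 and to O4, while N8 bears its hydroxyl group, C6 and the new neighbour N1.

On geometries from B3LYP-D3(BJ)/def2-SVP throughout: electronic energies in the gas phase, with barriers from the minimum at the reactant end of the path. 83.0 kcal/mol at B3LYP-D3(BJ)/def2-SVP, 85.6 kcal/mol at ωB97M-V/def2-TZVP: this step's barrier moves by +2.6 kcal/mol between the two. Among the 67 steps of its class computed alike the median move is +2.0 kcal/mol; between -0.9 kcal/mol and +4.8 kcal/mol lie eight of ten: this step lies inside that span. Here the allowance outweighs the class's median move, +2.0 kcal/mol; the barrier at ωB97M-V/def2-TZVP of a next step computed alike is estimated by its barrier at B3LYP-D3(BJ)/def2-SVP with the class's median added, give or take 2.9 kcal/mol: of the steps counted, eight of ten or more bear that out. Two distances for this step: 2.6 kcal/mol between its barriers at B3LYP-D3(BJ)/def2-SVP and at ωB97M-V/def2-TZVP as they stand, 0.6 kcal/mol once the median is added (85.0 kcal/mol): the latter is within the allowance. This step belongs to the 67 steps counted.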